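`C[N+:4]([B-:1](F)(F)[CH2:6][C:2](C(F)F)=[CH2:5])=[CH2:8]`

The bonds to settle are C5-C8 and C6-B1, in the reaction as drawn: `C[N+:4]([B-:1](F)(F)[CH2:6][C:2](C(F)F)=[CH2:5])=[CH2:8]>>C[N:4]([B:1](F)F)[CH2:8][CH2:5][C:2](C(F)F)=[CH2:6]`. C5-C8 forms and C6-B1 breaks.

The step drawn here, read from left to right, is a transfer of the allyl group from boron to the imine carbon within the adduct of an allylborane with an imine, over a ring of six, giving an aminoborane.

Take the left side of the drawing. B1 carries two fluorines and the methylene carbon C6, and it is joined to N4. N4 carries a methyl group and is double-bonded to the methylene carbon C8; the drawing has a formal plus on N4 and a formal minus on B1. C6 is joined to C2, which bears the difluoromethyl group and a double bond to the end methylene C5. Go round from B1 through C6, C2, C5, C8 and N4 and back to B1, and six atoms have been counted.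

On the right side, C2-C6 rises to a double bond, C5-C2 drops to a single bond and N4-C8 drops to a single bond. B1 and N4 are single-bonded on both sides of the drawing, and the formal charges are gone.

How close do C5 and C8 come at the saddle point, and how far has C6 moved from B1? The optimised structure has 2.14 Å for C5-C8 and 1.93 Å for C6-B1 at the transition state. For scale, the ends of the path have C6-B1 measuring 1.63 Å at the reactant end of the path and C5-C8 measuring 1.55 Å at the product end of the path. The six ring atoms lie in a boat at the saddle point.

Next come the bond orders, where by bond order is meant the Wiberg bond order in the IAO basis, by charge the IAO charge, at B3LYP-D3(BJ)/def2-SVP. The saddle point has a bond order of 0.42 for C5-C8 at the transition state and a bond order of 0.50 for C6-B1. Has one of these two bonds come further than the other? At the transition state, C5-C8 and C6-B1 are about equally far along, and the two forming and breaking bonds have made 42% of their change in bond order on average at the transition state. Around the rest of the ring, the carbon side shows a bond order of 1.34 for C2-C6 and a bond order of 1.45 for C5-C2. The nitrogen side shows a bond order of 1.42 for N4-C8 and a bond order of 0.90 for B1-N4.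

What happens to the charge on C8, the carbon that takes the new bond? The calculation has -0.05 e on C8 at the reactant end of the path and -0.10 e on C8 at the transition state.

Where does the saddle point lie between the two ends, and is there anything on the way to it? The transition state is central, and the path runs in one stage.

How high is the climb? For the energies, unless the sentence names something else, read every energy as electronic energy at ωB97X-D/def2-SVP on geometries from B3LYP-D3(BJ)/def2-SVP in the gas phase and every barrier as measured from the minimum at the reactant end of the path. The calculation puts this step at a barrier that comes to 18.0 kcal/mol above the minimum at the reactant end of the path, in electronic energy at ωB97X-D/def2-SVP//B3LYP-D3(BJ)/def2-SVP in the gas phase. And where does the step end? It closes with a reaction energy that comes to -23.4 kcal/mol between the minima at the two ends of the path, in electronic energy at ωB97X-D/def2-SVP//B3LYP-D3(BJ)/def2-SVP in the gas phase.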